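Student: What happens, bond by bond, in `C[C:8]#[N+:4][S-:9].C/[CH:2]=[N:6]/C>>C[C:8]1=[N:4][S:9][C@@H:2](C)[N:6]1C`, and how hard is the step?

Tutor: Let us begin with what sits on the reacting atoms. C8 carries a methyl group and is triply bonded to N4, and N4 carries S9, which bears the formal negative charge. C2 carries a methyl group and one hydrogen, N6 carries a methyl group, and C2 and N6 share a double bond. Partner A is `C[C:8]#[N+:4][S-:9]`, which bears N4, C8 and S9, and partner B is `C/[CH:2]=[N:6]/C`, which bears C2 and N6. The step drawn here, read from left to right, is a 1,3-dipolar cycloaddition of a nitrile sulfide to an imine. Two bonds have to form, C8-N6 and S9-C2, and no atom leaves. As drawn, C8-N4 goes from a triple to a double bond, and N6-C2 drops to a single bond. The product holds a five-membered ring.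

Now to the questions that the drawing leaves open. How close have the new partners in each bond come at the transition state? The optimised saddle point has lengths of 2.05 Å for C8-N6 and 2.89 Å for S9-C2 at the transition state. For comparison, the product has C8-N6 at 1.39 Å at the product end of the path and S9-C2 at 1.86 Å. How much bonding is there at that point? By bond order is meant the Wiberg bond order in the IAO basis, by charge the IAO charge, at B3LYP-D3(BJ)/def2-SVP. The bond order of C8-N6 at the transition state, 0.31, is larger than that of S9-C2, 0.18, and on average the two forming bonds stand at 23% of their change in bond order at the transition state. What has become of the two multiple bonds? The same structure has C8-N4 with a bond order of 2.21 and N6-C2 with a bond order of 1.72. Where, then, does this point lie between the two ends of the path? This is an early transition state. The path runs in one stage.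

Which way does charge move between the partners? Partner B has given up 0.08 e of charge at the transition state, and partner A has taken up 0.08 e of charge at the transition state.

That leaves the energies. Barriers are counted from the complex of the two partners; unless something else is named they are given in electronic energy, in the gas phase, at ωB97X-D/def2-TZVP//B3LYP-D3(BJ)/def2-SVP. What does it cost to bend each partner into its shape at the saddle point? The electronic distortion energy of partner B at B3LYP-D3(BJ)/def2-SVP in the gas phase, 3.7 kcal/mol, is smaller than that of partner A, 14.7 kcal/mol. Set against this cost stands an electronic interaction energy of -18.9 kcal/mol between the two distorted partners at the transition state at B3LYP-D3(BJ)/def2-SVP in the gas phase. How high is the barrier itself? The calculation finds a barrier in electronic energy above the complex of the two partners at ωB97X-D/def2-TZVP//B3LYP-D3(BJ)/def2-SVP in the gas phase that comes to 12.9 kcal/mol. And where does the step end? At the far side of the path stands a reaction energy of -36.1 kcal/mol in electronic energy between the minima at the two ends of the path at ωB97X-D/def2-TZVP//B3LYP-D3(BJ)/def2-SVP in the gas phase.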